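On seeing `FC(F)(F)c1cc(NC(=O)c2nn(nc2[O-:7])C)cc(c1)C(F)(F)F.C(=C)[CH2:2][Br:4]>>c1(C(Nc2cc(C(F)(F)F)cc(C(F)(F)F)c2)=O)nn(nc1[O:7][CH2:2]C=C)C.[Br-:4]`, the forecaster reasoned that O7 would attack C2 from the rear and expel bromide in one step. In the substrate, O7 carries the formal negative charge and sits on a carbon of a five-membered ring of three nitrogens and two carbons. The neighbouring ring carbon bears an amide group, and the amide nitrogen holds an aryl ring with two trifluoromethyl groups. In the allyl bromide, C2 carries Br4 and stands next to the vinyl group. O7-C2 forms and C2-Br4 breaks.

The forecaster reasoned that a charged oxygen meeting a neutral molecule should put the electronic energy of the transition state not far above the separated species. The charge on O7 was thought to be spread over the electron-poor ring and pulled on by the carbonyl group, which should make the oxygen a poor nucleophile and raise the electronic barrier. The amide hydrogen might also reach back to O7 and should further stabilise the anion. The vinyl group and the good leaving group were thought to help somewhat. Bringing two molecules together should add a cost in free energy, and the forecaster reasoned from these items to a single barrier. The forecaster argued that a stabilised, weakly basic oxygen should make the reaction only mildly exothermic, and that the transition state should be central to slightly late. It expected C2-Br4 to stretch beyond its normal length and O7-C2 to stand beyond its length in the product ether.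

In kind, the step is an SN2 attack on an alkyl halide by an aryloxide. OrbMol v2 (a neural network potential) yielded energies and coordinates. In what follows, gas-phase free energy (298 K, 1 atm, low modes after Grimme) is meant, counted from the separate molecules, where nothing else is named.

This step has a 19.3 kcal/mol barrier. The blind guess of 16.0 kcal/mol for the barrier lay 3.3 kcal/mol too low. The barrier rests on one initial conformer.

The geometry around C2 has O7-C2-Br4 at 167° in the transition state. GFN2-xTB gave charges and Wiberg bond orders. The two changing bonds show a bond order of 0.36 for O7-C2 at the saddle and a bond order of 0.40 for C2-Br4. Between the two molecules, the substrate has given up charge at the saddle point and the allyl bromide has taken up charge at the transition state.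

The breaking bond comes next, with C2-Br4 at 1.98 Å at the path's start and a C2-Br4 distance of 2.58 Å at the transition state. The guess of 2.40 Å for C2-Br4 lay 0.18 Å too short. The product has O7-C2 at 1.43 Å at the path's end, and the saddle point has O7-C2 of length 1.96 Å in the transition structure. On this bond, the forecast of 2.00 Å for O7-C2 was 0.04 Å too long. The potential was built to copy ωB97M-V in def2-TZVPD.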